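`CO[C:1]1=[C:4](F)[CH2:3][C:2](=O)[O:9][CH2:6]1>>CO[C:1]([C:4](F)=[CH2:3])=[CH2:6].O=[C:2]=[O:9]`

`CC[C:4]1=[C:1](OC)[CH2:6][O:9][C:2](=O)[CH2:3]1>>CC[C:4]([C:1](OC)=[CH2:6])=[CH2:3].O=[C:2]=[O:9]`

The two reactions shown share their class: either one, taken from left to right as drawn, is a retro-hetero-Diels-Alder loss of carbon dioxide from a 3,6-dihydro-2-pyranone to a diene.

The fluoro member and the ethyl member share one skeleton: the left-hand side of each holds a six-membered ring with one oxygen atom, one carbon-carbon double bond and one carbonyl group, and the right-hand side holds two molecules, an open-chain diene and carbon dioxide. In both members, C1 and C4 are the doubly bonded ring carbons, C1 carries a methoxy group, C2 is the carbonyl carbon, O9 is the ring oxygen, and C3 and C6 are methylene carbons. Two bonds break, the same in both reactions: C3-C2 and C6-O9. The ring is gone on the right-hand side, where C2, O9 and the carbonyl oxygen make up the carbon dioxide. C3-C4 rises to a double bond, C1-C6 rises to a double bond, O9-C2 rises to a double bond, and C4-C1 drops to a single bond. The one changed group stands on C4: a fluoro group in the fluoro member, an ethyl group in the ethyl member. C4 is an atom whose bonds change, and the group sits on it on each side: on a ring carbon of the double bond at the left, on an inner carbon of the diene at the right.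

The four reaction energies are computed at B3LYP-D3(BJ)/def2-SVP for the gas phase; lower means further towards the negative; at 1.0 kcal/mol or less apart, two reaction energies are too close to call; the same structures, optimised at B3LYP-D3(BJ)/def2-SVP, are used for both kinds of energy, and the harmonic frequencies come from that level; either member's reaction energy is a difference between the separate, relaxed molecules of the two sides: right-hand side less left-hand side; a molecule's zero-point-corrected energy takes in, beside the electronic energy, the energy that its harmonic vibrations keep at absolute zero.

In electronic energy the reaction energy of the fluoro member is -4.1 kcal/mol and that of the ethyl member -1.3 kcal/mol; the two differ by 2.8 kcal/mol, with the fluoro member the lower.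

Taken in the zero-point-corrected energy, the reaction energy is -7.6 kcal/mol in the fluoro member's case and -4.4 kcal/mol in the ethyl member's: a difference of 3.2 kcal/mol, and the fluoro member lies lower.

Run the ethyl member's reaction forwards and the fluoro member's backwards, on paper: the energy of that exchange is the ethyl member's reaction energy less the fluoro member's.

As the kind of energy changes, the fluoro member's reaction energy shifts by -3.5 kcal/mol, the ethyl member's by -3.1 kcal/mol; the difference was +2.8 kcal/mol and becomes +3.2 kcal/mol: a change of 0.4 kcal/mol.

For 300 counted pairs from 247 reactions of the class, signs aside, the median is 3.7 kcal/mol for a reaction energy's shift and 0.1 kcal/mol for a difference's change, and 0.3 kcal/mol bounds the change in eight pairs out of ten; a lower member is named in electronic energy in 215 pairs; in the zero-point-corrected energy that member stays lower in 206, gives way in none, and the call is too close in 9; this pair was itself counted for the class.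

For a pair of the class that was not counted, the difference in electronic energy is kept as the estimate in the zero-point-corrected energy, with 0.3 kcal/mol either way covering eight cases out of ten; the ranking is kept in 206 of 215 ranked pairs; one reaction energy alone shifts by 3.7 kcal/mol in the median, at least double the 0.1 kcal/mol of a difference; whether the harmonic treatment is right in itself, these counts do not say.

Held against that rule, this pair's difference changes by 0.4 kcal/mol, outside the rule's 0.3 kcal/mol; in electronic energy as in the zero-point-corrected energy, the lower reaction energy belongs to the fluoro member.

How often such an estimate holds was counted on some computed cases of the class; for further cases it may hold less often.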